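`[CH:3](CN(C(c1ccc(N2CCN(C(=O)/C=C/c3ccc(cc3)C)CC2)cc1)=O)c1c(cc(c[c:9]1)F)N)=[CH2:6]`

The bonds to name are C3-C9 and C6-C3 in the reaction `[CH:3](CN(C(c1ccc(N2CCN(C(=O)/C=C/c3ccc(cc3)C)CC2)cc1)=O)c1c(cc(c[c:9]1)F)N)=[CH2:6]>>N1(C(=O)c2ccc(cc2)N2CCN(C(/C=C/c3ccc(cc3)C)=O)CC2)C[C@@H:3]([CH2:6])[c:9]2cc(cc(N)c21)F`. C3-C9 forms, and as drawn no bond breaks. C6-C3 turns into a single bond. In the reactant the unpaired electron stands on C9, a carbon of an aryl ring that also carries a fluorine atom and an amino group. The ring carbon next to C9 bears the amide nitrogen. That nitrogen carries the allyl group, whose methylene links it to C3, and an acyl group whose benzene ring bears a piperazine ring. C3 has one hydrogen, and C6 is the methylene end of the double bond. In the product the unpaired electron stands on C6, and C3 is a stereocentre bonded to C6, C9, the ring methylene and one hydrogen. The change drawn is an attack of an aryl radical on an allyl group that makes a five-membered ring. How far apart are C3 and C9 at the transition state, and how long is C6-C3 there? The double bond of the allyl group enters with C6-C3 of length 1.32 Å at the path's reactant end. The optimised transition state has C3-C9 at 2.30 Å in the transition structure, with C6-C3 measuring 1.35 Å in the transition structure. The new ring comes with a C3-C9 distance of 1.52 Å in the path's last minimum and C6-C3 measuring 1.48 Å at the product end. What remains open is the energy: how large is the barrier, and where does the step finish? For the energies, the measure is gas-phase electronic energy, from the minimum at the start of the path. Both geometries and energies come from OrbMol v2, a neural network potential. The calculation gives a barrier of 3.4 kcal/mol. For the step as a whole it finds a reaction energy of -33.3 kcal/mol from one end of the path to the other. The path was followed from one starting conformer. The potential approximates ωB97M-V/def2-TZVPD.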